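What can be read off the drawing before anything is computed? `CS(=O)(=O)[N:6]=[N+:1]=[N-:5]` is an azide: N6 carries the methanesulfonyl group, N1 stands in the middle with a formal plus charge, and N5 is the free end with a formal minus charge. `CCCC[C:2]#[CH:7]` is a terminal alkyne: C7 bears the hydrogen and C2 bears the butyl chain. Each end of the azide can meet either end of the alkyne, and the drawing alone leaves both pairings open.

The fork is this. The substituted carbon at substituted nitrogen path runs as `CS(=O)(=O)[N:6]=[N+:1]=[N-:5].CCCC[C:2]#[CH:7]>>CCCC[c:2]1[n:6](S(C)(=O)=O)[n:1][n:5][cH:7]1`: N6-C2 and N5-C7 form, and the product is `CCCC[c:2]1[cH:7][n:5][n:1][n:6]1S(C)(=O)=O`. Here the butyl and methanesulfonyl groups stand on neighbouring ring atoms. The substituted carbon at terminal nitrogen path forms N6-C7 and N5-C2 and gives `CCCC[c:2]1[cH:7][n:6](S(C)(=O)=O)[n:1][n:5]1`, where C7 lies between the butyl-bearing carbon and the sulfonyl-bearing nitrogen. Each product is a ring of five atoms. The structures fix which atoms join on each path. They leave open what each path demands on the way there.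

What could be argued from the structures alone? The forecaster reasoned that the sulfonyl group would make the azide electron-poor, with the filled orbital of the alkyne donating into the empty orbital of the azide. It reasoned that the empty orbital should have its largest lobe on N5. The forecaster expected that the butyl group would give the filled orbital its larger lobe on C7. Matching those lobes would pair N5 with C7 and N6 with C2. The forecaster expected that the two groups would approach each other in that pairing and raise its barrier somewhat. The forecaster judged that the matching of lobes would outweigh this opposing effect. The forecaster expected that the substituted carbon at substituted nitrogen path would have the lower barrier, with the other path close behind.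

The level is ωB97M-V/def2-TZVP//B3LYP-D3(BJ)/def2-SVP in the gas phase, the energies are given in electronic energy and a barrier is counted from the separated molecules, unless something else is named. The blind forecast that the substituted carbon at substituted nitrogen path would have the lower barrier holds: the barrier in electronic energy above the separated molecules at ωB97M-V/def2-TZVP//B3LYP-D3(BJ)/def2-SVP in the gas phase on the substituted carbon at substituted nitrogen path, 18.1 kcal/mol, is lower than that on the substituted carbon at terminal nitrogen path, 19.8 kcal/mol. On the size of the gap, the blind forecast of 1.5 kcal/mol for the gap by which the substituted carbon at substituted nitrogen path would lie below the other, both barriers taken in electronic energy above the separated molecules at ωB97M-V/def2-TZVP//B3LYP-D3(BJ)/def2-SVP in the gas phase, came out 0.2 kcal/mol too small, which counts as a hit.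

Stated from the computed barriers alone, the substituted carbon at substituted nitrogen path is favoured over the substituted carbon at terminal nitrogen path, of the paths computed, and the barrier in electronic energy above the separated molecules at ωB97M-V/def2-TZVP//B3LYP-D3(BJ)/def2-SVP in the gas phase of the substituted carbon at terminal nitrogen path lies 1.7 kcal/mol above that of the substituted carbon at substituted nitrogen path.

What do the two saddle points look like? At each one the reacting atoms form a ring of five atoms, and the first thing to ask is how close each pair stands. N5-C7 at the transition state of the substituted carbon at substituted nitrogen path, 2.09 Å, is shorter than N6-C2, 2.31 Å. N6-C7 at the transition state of the substituted carbon at terminal nitrogen path, 2.18 Å, and N5-C2, 2.19 Å, are about the same.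

Distances leave a question open: how much bonding stands behind them? The bond orders are of Wiberg's kind, in the IAO basis, at B3LYP-D3(BJ)/def2-SVP. N6-C2 has covered 17% of the way to its product bond order at the transition state of the substituted carbon at substituted nitrogen path, and N5-C7 has covered 26% of the way to its product bond order. N6-C7 has covered 22% of the way to its product bond order at the transition state of the substituted carbon at terminal nitrogen path, and N5-C2 has covered 23% of the way to its product bond order. At the transition state of the substituted carbon at terminal nitrogen path, N5-C2 and N6-C7 are about equally far along. Where do these saddle points stand along their paths? The transition state is early in both paths.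

And the two products? The reaction energy in electronic energy between the separate, relaxed molecules of the two sides at ωB97M-V/def2-TZVP//B3LYP-D3(BJ)/def2-SVP in the gas phase on the substituted carbon at substituted nitrogen path, -66.6 kcal/mol, and that on the substituted carbon at terminal nitrogen path, -66.4 kcal/mol, are about the same.

One check remains, on the level used for the geometries. The barrier in electronic energy above the separated molecules at B3LYP-D3(BJ)/def2-SVP in the gas phase on the substituted carbon at terminal nitrogen path, 14.0 kcal/mol, is higher than that on the substituted carbon at substituted nitrogen path, 10.4 kcal/mol.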